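`C[C:4]#[C:8]C.COc1cccc([S:9][OH:7])c1>>COc1cccc([S@:9](/[C:8](C)=[CH:4]/C)=[O:7])c1`

`C[C:4]#[C:8]C.Fc1c(F)c(F)c([S:9][OH:7])c(F)c1F>>C/[CH:4]=[C:8](\C)[S@:9](c1c(F)c(F)c(F)c(F)c1F)=[O:7]`

One class holds both reactions shown: taken from left to right as drawn, either one is a syn addition of a sulfenic acid to an alkyne over five centres, giving the vinyl sulfoxide.

The 3-methoxyphenyl member and the pentafluorophenyl member have the same alkyne on the left-hand side, its triple bond joining C4 and C8. The partner of the alkyne is in each case a sulfenic acid, in which S9 is bonded to an aromatic ring and to O7, and O7 is bonded to H7. The right-hand side is in each case one molecule, a vinyl sulfoxide. The bonds that this molecule has and the left-hand side has not are C4-H7 and C8-S9; the bond that is gone is O7-H7. C4-C8, a triple bond on the left-hand side, is a double bond on the right-hand side, and the sulfur-oxygen bond, drawn single on the left-hand side, is drawn double on the right-hand side. The one group that is changed is the aromatic ring on S9. In the 3-methoxyphenyl member it is a phenyl ring with a methoxy group meta to S9; in the pentafluorophenyl member it is a phenyl ring with a fluorine on each of the five remaining ring carbons. On both sides of each reaction this ring sits on S9, one of the atoms whose bonds change.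

Neither kind of energy has structures of its own: structures and harmonic frequencies are those of B3LYP-D3(BJ)/def2-SVP; the four reaction energies are computed at B3LYP-D3(BJ)/def2-SVP for the gas phase; which member has the lower, that is the more negative, reaction energy is said only for differences above 1.0 kcal/mol; for both members the reaction energy is taken between the separate, relaxed molecules of the two sides, right-hand side less left-hand side; each free energy is that of ideal gases at 1 atm and 298.15 K; both reactions join two molecules into one; the entropy lost with the free motion of two molecules enters only the free energy, with a plus sign.

In electronic energy the 3-methoxyphenyl member shows a reaction energy of -22.6 kcal/mol, the pentafluorophenyl member one of -19.3 kcal/mol; the 3-methoxyphenyl member's reaction energy is the lower of the two, by 3.3 kcal/mol.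

In free energy the reaction energy of the 3-methoxyphenyl member is -7.3 kcal/mol and that of the pentafluorophenyl member -5.0 kcal/mol: the 3-methoxyphenyl member is lower in reaction energy by 2.3 kcal/mol.

The difference, the pentafluorophenyl member's reaction energy less the 3-methoxyphenyl member's, is itself a reaction energy: that of a formal exchange, the pentafluorophenyl member's reaction run forwards and the 3-methoxyphenyl member's run backwards.

Between electronic energy and free energy the shifts in reaction energy are +15.3 kcal/mol for the 3-methoxyphenyl member, +14.3 kcal/mol for the pentafluorophenyl member; the difference was +3.3 kcal/mol and becomes +2.3 kcal/mol: a change of 1.0 kcal/mol.

For 279 counted pairs from 200 reactions of the class, the median sizes are 14.5 kcal/mol for the shift of a reaction energy and 0.4 kcal/mol for the change of a difference; in eight pairs out of ten the change stays at 0.7 kcal/mol or less; ranking is possible in electronic energy for 191 pairs: in free energy the ranking comes out the same in 178, opposite in none, too close to call in 13; this pair is one of the pairs counted for the class.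

In the case of one more pair from this class, carry the difference in electronic energy over unchanged; eight times out of ten the difference in free energy lies within 0.7 kcal/mol of that; the lower member stays the lower in 178 of 191 pairs that can be ranked; single reaction energies are shifted at least twice as much, 14.5 kcal/mol against 0.4 kcal/mol in the median; what is measured is the change of the kind of energy, not the error of the harmonic treatment.

Carried over unchanged, this pair's difference would be off by 1.0 kcal/mol, outside the 0.7 kcal/mol allowed; in electronic energy as in free energy, the lower reaction energy belongs to the 3-methoxyphenyl member.

How often such an estimate holds was counted on some computed cases of the class; for further cases it may hold less often.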